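`C[S@@:5]([CH2:1][C:3](c1ccc(F)cc1)=[CH2:9])=[O:7]>>C[S:5][O:7][CH2:9][C:3](c1ccc(F)cc1)=[CH2:1]`

`C[S@:5]([CH2:1][C:3](C=O)=[CH2:9])=[O:7]>>C[S:5][O:7][CH2:9][C:3](C=O)=[CH2:1]`

The two reactions drawn here belong to one class: read from left to right, each is a [2,3]-sigmatropic rearrangement of an allylic sulfoxide or selenoxide (the Mislow-Evans type).

The 4-fluorophenyl member and the formyl member share one set of reacting atoms: the sulfur S5, its oxygen O7, the methylene carbon C1 bonded to S5, the central carbon C3, and the terminal methylene carbon C9, which is joined to C3 by a double bond. Each reactant is a methyl sulfoxide with an allylic chain on sulfur, and the methyl group stays on S5 throughout. In each reaction C9-O7 forms and C1-S5 breaks. In the same step C3-C1 rises to a double bond, while C9-C3 and S5-O7 each drop to a single bond. The one group that is changed stands on C3: in the 4-fluorophenyl member it is a benzene ring attached at the carbon opposite the fluorine, and in the formyl member it is an aldehyde group attached through its carbon. C3 forms and breaks no bond as drawn, but it is bonded directly to C1 and to C9, the two carbons at which a bond breaks and a bond forms. Each product is an allylic sulfenate ester: S5 carries the methyl group and O7, O7 is bonded to C9, and the group remains on C3, now beside a terminal double bond to C1.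

Both media use one set of geometries, optimised in the gas phase; either member's barrier starts from the reactant at its lowest located minimum; the kind of energy and the level stay the same throughout: electronic energy, at B3LYP-D3(BJ)/def2-SVP; a gap is called only where it is larger than 1.0 kcal/mol.

The 4-fluorophenyl member's barrier stands at 14.0 kcal/mol and the formyl member's at 13.2 kcal/mol in the gas phase; with 0.8 kcal/mol between the two, the barriers are too close to call.

In a conductor-like polarizable continuum model of acetonitrile one finds a barrier of 16.9 kcal/mol for the 4-fluorophenyl member and of 15.0 kcal/mol for the formyl member: the formyl member has the lower barrier, by 1.9 kcal/mol.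

Going from the gas phase to the conductor-like model of acetonitrile, the barrier of the 4-fluorophenyl member moves by +2.9 kcal/mol, that of the formyl member by +1.8 kcal/mol: the gap (the formyl member's barrier less the 4-fluorophenyl member's) goes from -0.8 kcal/mol to -1.9 kcal/mol and so moves by 1.1 kcal/mol.

Over 131 counted pairs, made of 119 reactions of this class, the median size of a barrier's move is 2.6 kcal/mol, that of a gap's move 0.4 kcal/mol; 1.3 kcal/mol or less is the move of eight gaps in ten; where the gap is called in the gas phase, in 76 pairs, the order holds in the conductor-like model of acetonitrile in 64, turns in none and is too close to call in 12; the class's count takes in this pair too.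

Should a further pair of this class come up, the gap in the conductor-like model of acetonitrile is usually found within 1.3 kcal/mol of the gap in the gas phase; the barriers themselves move at least twice as far: 2.6 kcal/mol in the median against 0.4 kcal/mol; none of these numbers says how accurate the continuum model is.

Here the gap moves by 1.1 kcal/mol, which is within the allowance of 1.3 kcal/mol; in the gas phase the two are too close to call; in the conductor-like model of acetonitrile the formyl member has the lower barrier.

How often such an estimate holds was counted on some computed cases of the class; for further cases it may hold less often.

A basis as small as def2-SVP describes oxidised sulfur poorly. Outside that comparison, on the same geometries, the more reliable ωB97M-V/def2-TZVP gives gas-phase barriers of 26.7 kcal/mol for the 4-fluorophenyl member and 24.2 kcal/mol for the formyl member. By those values the formyl member has the lower barrier.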